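`C/[C:2](N)=[N:5]\[CH:9](C)[NH2:7]`

I start with the ring. At the saddle point four reacting atoms make it up: C2, N5, C9 and N7. I write the step down now: `C/[C:2](N)=[N:5]\[CH:9](C)[NH2:7]>>C[C:2](N)(/[N:5]=[CH:9]/C)[NH2:7]`.

I read the two sides. On the left, C2 carries a methyl group and an amino group and stands double-bonded to N5. N5 is joined to C9, and C9 carries a methyl group, a hydrogen and the amino nitrogen N7. On the right, N7 stands on C2, which holds two amino groups and its methyl group, and the double bond lies between N5 and C9. The amino group has moved from one carbon to the other across N5. C2-N7 forms. C9-N7 breaks. C2-N5 drops to a single bond. C9-N5 rises to a double bond. Those are the four changes, and I have them all.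

Now the energies. The saddle point and the minima on both sides were optimised at B3LYP-D3(BJ)/def2-SVP in the gas phase. Every other level I use is a single point on those structures. The level is B3LYP-D3(BJ)/def2-SVP in the gas phase and the energies are given in electronic energy, unless something else is named; a barrier is counted from the minimum at the reactant end of the path.

Two things are open. What does each other level do to the barrier? And how high is the barrier at each of them?

I take the dispersion term to begin with. At B3LYP-D3(BJ)/def2-SVP, in electronic energy, the D3(BJ) dispersion term moves the barrier, counted from the minimum at the reactant end of the path, by 0.6 kcal/mol, which counts as about the same. I turn to the next level. Going from B3LYP-D3(BJ)/def2-SVP to M06-2X/def2-TZVP//B3LYP-D3(BJ)/def2-SVP, in electronic energy in the gas phase, raises the barrier, counted from the minimum at the reactant end of the path, by 4.5 kcal/mol. One level remains. Going from B3LYP-D3(BJ)/def2-SVP to ωB97M-V/def2-TZVP//B3LYP-D3(BJ)/def2-SVP, in electronic energy in the gas phase, raises the barrier, counted from the minimum at the reactant end of the path, by 2.4 kcal/mol.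

Those are the shifts. Now I want the barriers themselves, in the same order. My anchor is a barrier of 62.9 kcal/mol in electronic energy above the minimum at the reactant end of the path at B3LYP-D3(BJ)/def2-SVP in the gas phase. Beside it I set a barrier of 63.5 kcal/mol in electronic energy above the minimum at the reactant end of the path at B3LYP/def2-SVP//B3LYP-D3(BJ)/def2-SVP in the gas phase. My third number is a barrier of 67.4 kcal/mol in electronic energy above the minimum at the reactant end of the path at M06-2X/def2-TZVP//B3LYP-D3(BJ)/def2-SVP in the gas phase. My last barrier is a barrier of 65.3 kcal/mol in electronic energy above the minimum at the reactant end of the path at ωB97M-V/def2-TZVP//B3LYP-D3(BJ)/def2-SVP in the gas phase.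

One question is left. What separates the two ends of the path? I keep the same order of levels and write one number at a time. The calculation gives a 10.3 kcal/mol reaction energy in electronic energy between the minima at the two ends of the path at B3LYP-D3(BJ)/def2-SVP in the gas phase. Then comes a 10.4 kcal/mol reaction energy in electronic energy between the minima at the two ends of the path at B3LYP/def2-SVP//B3LYP-D3(BJ)/def2-SVP in the gas phase. Next I write down a 9.2 kcal/mol reaction energy in electronic energy between the minima at the two ends of the path at M06-2X/def2-TZVP//B3LYP-D3(BJ)/def2-SVP in the gas phase. I close with an 8.7 kcal/mol reaction energy in electronic energy between the minima at the two ends of the path at ωB97M-V/def2-TZVP//B3LYP-D3(BJ)/def2-SVP in the gas phase.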